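`C[Si](C)(C)[C:8](=[CH2:1])[CH2:3][O:5][C:2]#[N:7]>>C[Si](C)(C)[C:8]([CH2:1][N:7]=[C:2]=[O:5])=[CH2:3]`

`FC(F)(F)[C:8](=[CH2:1])[CH2:3][O:5][C:2]#[N:7]>>FC(F)(F)[C:8]([CH2:1][N:7]=[C:2]=[O:5])=[CH2:3]`

Taken from left to right as drawn, the one reaction is a [3,3]-sigmatropic rearrangement of an allylic cyanate or thiocyanate to an isocyanate or isothiocyanate and so is the other.

Note to self, what is the same in both: the labelled atoms C1, C2, C3, O5, N7 and C8, and every bond change among them. On the left-hand side of the trimethylsilyl member and of the trifluoromethyl member stands an alkene, with C8 double-bonded to the methylene end C1. C8 also carries C3, a methylene group bonded to O5, and O5 bears the cyano group, C2 triple-bonded to N7. On the right-hand side stands the isocyanate, the chain C1, N7, C2, O5 hanging on C8, with C3 as the methylene end. N7-C1 forms and O5-C3 breaks. C3-C8 rises to a double bond, C8-C1 drops to a single bond, C2-O5 rises to a double bond, and N7-C2 goes from triple to double. What differs is one group: trimethylsilyl in the trimethylsilyl member, trifluoromethyl in the trifluoromethyl member. On both sides it is bonded to C8, an atom whose bonds change, with C8 between it and C1 and C3, the carbon ends of N7-C1 and O5-C3.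

Reaction energies are ranked with their signs, the more negative being the lower, and not ranked at 1.0 kcal/mol or less apart; the reaction energies compared are electronic ones, for the gas phase; a reaction energy is, for both members, the difference between the reactant and the product, each at its lowest located minimum, left-hand side subtracted from right-hand side; the same structures, those optimised at B3LYP-D3(BJ)/def2-SVP, are used at both levels.

The reaction energies at B3LYP-D3(BJ)/def2-SVP are -30.0 kcal/mol (the trimethylsilyl member) and -32.5 kcal/mol (the trifluoromethyl member): the trifluoromethyl member is lower in reaction energy by 2.5 kcal/mol.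

At ωB97M-V/def2-TZVP the trimethylsilyl member shows a reaction energy of -25.5 kcal/mol, the trifluoromethyl member one of -28.3 kcal/mol; the difference comes to 2.8 kcal/mol, and the lower value belongs to the trifluoromethyl member.

The trifluoromethyl member's reaction energy less the trimethylsilyl member's equals the energy of an exchange on paper, in which the trifluoromethyl member's reaction runs forwards and the trimethylsilyl member's backwards.

The trimethylsilyl member's reaction energy shifts by +4.5 kcal/mol between B3LYP-D3(BJ)/def2-SVP and ωB97M-V/def2-TZVP; the trifluoromethyl member's shifts by +4.2 kcal/mol; the difference reads -2.5 kcal/mol at B3LYP-D3(BJ)/def2-SVP and -2.8 kcal/mol at ωB97M-V/def2-TZVP and so changes by 0.3 kcal/mol.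

Within the class (206 counted pairs from 148 reactions), a pair's difference changes by a median of 0.5 kcal/mol, against 4.2 kcal/mol for a reaction energy alone, both as sizes; in eight pairs out of ten the change is 1.3 kcal/mol or less; 152 pairs can be ranked at B3LYP-D3(BJ)/def2-SVP, and at ωB97M-V/def2-TZVP the ranking is unchanged in 146, reversed in none and lost, as too close, in 6; this pair is part of that count.

If the pair is a new one of this class, take the difference as it stands at B3LYP-D3(BJ)/def2-SVP and use that value at ωB97M-V/def2-TZVP: eight pairs out of ten stay within 1.3 kcal/mol; the lower member stays the lower in 146 of 152 pairs that can be ranked; one reaction energy alone shifts by 4.2 kcal/mol in the median, at least double the 0.5 kcal/mol of a difference; what is measured is the change of level, not the error of either level.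

The rule, applied to this pair, misses by 0.3 kcal/mol, within the 1.3 kcal/mol allowed; and the trifluoromethyl member keeps the lower reaction energy from B3LYP-D3(BJ)/def2-SVP to ωB97M-V/def2-TZVP.

How often such an estimate holds was counted on some computed cases of the class; for further cases it may hold less often.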